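`Cl[C:7]#[N+:5][O-:2].CCN(C)[C:9]#[N:8]`

Which of the bonds C7-N8, O2-C9, N5-O2, C7-N5 and N8-C9 have to be made, and which have to be broken, in `Cl[C:7]#[N+:5][O-:2].CCN(C)[C:9]#[N:8]>>CCN(C)[c:9]1[o:2][n:5][c:7](Cl)[n:8]1`?

As drawn, from left to right, this step is a 1,3-dipolar cycloaddition of a nitrile oxide to a nitrile.

What is the nitrile oxide? In `[O-:2][N+:5]#[C:7]Cl`, a chain runs from the chlorine atom through C7 and N5 to O2. C7 bears the chlorine and is joined to N5 by a triple bond. N5 carries a formal positive charge. O2 is joined to N5 by a single bond, carries a formal negative charge and bears nothing else.

What is the nitrile? In `CCN(C)[C:9]#[N:8]`, the cyano group consists of C9 and N8, joined by a triple bond. N8 bears no substituent. C9 bears an amino nitrogen, and that nitrogen carries one ethyl group and one methyl group.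

Which atoms have to be linked? The chain offers C7 and O2 as its two reacting ends, with N5 between them, and the cyano group offers N8 and C9. C7 is linked to N8, and O2 is linked to C9. Two bonds form: C7-N8 and O2-C9.

What becomes of the bonds already present? C7-N5 drops to a double bond, and N8-C9 drops to a double bond. N5-O2 remains in place as the link between those two atoms.

What is new in the product? In `CCN(C)[c:9]1[n:8][c:7](Cl)[n:5][o:2]1`, a five-membered ring runs through O2, N5, C7, N8 and C9, and the formal charges on N5 and O2 are gone. C7, now between N5 and N8, bears the chlorine. C9, now between O2 and N8, bears the amino nitrogen with its ethyl and methyl groups.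

B3LYP-D3(BJ)/def2-SVP, gas phase, for energies, geometries and harmonic frequencies alike; in this class two molecules meet at the saddle point, and both barriers count from the separated molecules. Zero-point energy is what a molecule's vibrations keep at absolute zero; a barrier takes in its change from starting point to saddle point. This reaction's barrier: 5.0 kcal/mol in electronic energy, 5.7 kcal/mol with zero-point energy; the correction is +0.7 kcal/mol. Four in five of 56 counted reactions of the class show a correction from +0.4 kcal/mol to +1.2 kcal/mol, median +0.7 kcal/mol. What to try on a further reaction of the class: add 0.7 kcal/mol, allow a margin of 0.5 kcal/mol; at least four cases in five stayed inside that. 5.0 kcal/mol plus 0.7 kcal/mol makes 5.7 kcal/mol; computed: 5.7 kcal/mol; the gap, 0.0 kcal/mol, lies inside the margin.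

How often such an estimate holds was counted on some computed cases of the class; for further cases it may hold less often.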